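Look first at what is drawn, before any energy comes into it. Here is the diene `CS/[CH:4]=[CH:2]/[CH:3]=[CH2:7]` and here is the aldehyde `Clc1ccccc1[CH:9]=[O:8]`. Where does the group of interest sit? C4, one end of the diene, carries a methylthio group, and C7, the other end, is a plain methylene end. In the aldehyde, C9 carries the aryl ring with its ortho chlorine, and O8 is the carbonyl oxygen. The partner diene of the other member is `[CH2:7]=[CH:3][CH:2]=[CH2:4]`, with hydrogen on C4 and the same aldehyde.

Now write out the reaction for the methylthio member: `CS/[CH:4]=[CH:2]/[CH:3]=[CH2:7].Clc1ccccc1[CH:9]=[O:8]>>CS[C@H:4]1[CH:2]=[CH:3][CH2:7][C@H:9](c2ccccc2Cl)[O:8]1`. You can see that two bonds form, C7-C9 and C4-O8, and a ring of six atoms closes. In the same step, C9-O8, C4-C2 and C3-C7 each drop to a single bond and C3-C2 rises to a double bond. The change therefore sits directly on an atom that gains a bond.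

What would you expect from the structures alone? The forecaster reasoned that the aldehyde would offer a low empty orbital concentrated on C9. It reasoned that the lone pairs of sulfur would raise the filled orbital of the diene and enlarge its coefficient at C7. The forecaster expected partial positive character to develop at C4, and that sulfur would stabilise it. The bare diene would have no such help. The forecaster concluded that the methylthio member would have the lower barrier, and it also guessed a size for the gap.

The level is ωB97M-V/def2-TZVP//B3LYP-D3(BJ)/def2-SVP in the gas phase, the energies are given in electronic energy and a barrier is counted from the separated molecules, unless something else is named. Each member's transition state is the exo one; the endo paths are not compared here. On the direction of the effect, the blind forecast that the methylthio member would have the lower barrier holds: the barrier in electronic energy above the separated molecules at ωB97M-V/def2-TZVP//B3LYP-D3(BJ)/def2-SVP in the gas phase for the hydrogen member, 25.3 kcal/mol, is higher than that for the methylthio member, 20.3 kcal/mol. The blind forecast of 5.0 kcal/mol for the gap by which the methylthio member would lie below the other, both barriers taken in electronic energy above the separated molecules at ωB97M-V/def2-TZVP//B3LYP-D3(BJ)/def2-SVP in the gas phase, came out exactly right, which counts as a hit. Read from one member to the other, the barrier in electronic energy above the separated molecules at ωB97M-V/def2-TZVP//B3LYP-D3(BJ)/def2-SVP in the gas phase of the methylthio member lies 5.0 kcal/mol below that of the hydrogen member.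

So open the two transition states. Charges are IAO charges and bond orders are Wiberg bond orders in the IAO basis, at B3LYP-D3(BJ)/def2-SVP. The group stands on C4. Start with C4-O8, the new bond at that carbon. The share of its change in bond order that C4-O8 has made at the transition state of the methylthio member, 32%, is smaller than that at the transition state of the hydrogen member, 43%. Now take C7-C9, at the far end of the diene. The share of its change in bond order that C7-C9 has made at the transition state of the methylthio member, 53%, is larger than that at the transition state of the hydrogen member, 44%. Next, compare the two new bonds inside each member. C7-C9 and C4-O8 are about equally far along at the transition state of the hydrogen member, while at the transition state of the methylthio member, C4-O8 is less advanced than C7-C9. Where on the path do the two saddle points stand? The transition state is central in both members.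

What about the carbons that take part? The two members are about the same in the charge on C7, the charge on C4 and the charge on C9, all at the transition state. And where does the step end? The reaction energy in electronic energy between the separate, relaxed molecules of the two sides at ωB97M-V/def2-TZVP//B3LYP-D3(BJ)/def2-SVP in the gas phase for the methylthio member, -29.1 kcal/mol, is lower than that for the hydrogen member, -26.5 kcal/mol.

One reacting atom remains, the oxygen. The charge on O8 at the transition state of the hydrogen member, -0.43 e, is more positive than that at the transition state of the methylthio member, -0.49 e. Does the barrier go along with the charge on O8 in this pair?

In this pair the lower barrier in electronic energy above the separated molecules at ωB97M-V/def2-TZVP//B3LYP-D3(BJ)/def2-SVP in the gas phase goes with the more negative charge on O8 at the transition state.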